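How high is the barrier of this step, and what does its transition state look like?

Let us begin with what the forecaster could see: the structures, the bonds that change, the level, the medium and the question asked. It could see no number of the calculation, neither an energy nor a length. The reaction as drawn is `[H]/[N:3]=[C:6](/[C:9](C)=[N:7]/C)[NH:2]C>>C[N:7]([C:9](C)=[C:6]=[NH:3])[NH:2]C`.

Read it from the left, as the forecaster did. N2 carries a methyl group and a hydrogen, and it is bonded to C6. C6 has a double bond to N3, which carries a hydrogen, and a single bond to C9. C9 bears a methyl group and has a double bond to N7, which bears a methyl group of its own. On the right, N2 is bonded to N7, and C6 stands between C9 and N3 with a double bond on each side. So the N2-N7 bond forms and the N2-C6 bond breaks, while C9-N7 drops to a single bond and C6-C9 rises to a double bond. C6-N3 is drawn double on both sides.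

Now follow the forecast. The forecaster reasoned that N2 would cross from C6 to N7 through a four-membered arrangement of N2, C6, C9 and N7. It thought that joining two nitrogen atoms that both carry lone pairs would be unfavourable. It expected N7 to add to the cost since it would have to pyramidalize and accept a new substituent while its double bond to C9 was breaking. The four-membered arrangement should give poor orbital overlap for the migrating nitrogen. The forecaster judged the cumulated product to be less stabilized than the conjugated reactant. It concluded that the step would be strongly endothermic and costly to climb. The forecaster reasoned that such a product would make the transition state resemble the product. It expected N2-C6 to be long by then and N2-N7 to be on its way to formation. The transition state should therefore be late.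

Now we can turn to the calculation. What follows is electronic energy at ωB97M-V/def2-TZVP on geometries from B3LYP-D3(BJ)/def2-SVP in the gas phase wherever nothing else is named, with each barrier counted from the minimum at the reactant end of the path. The step carries a reaction energy in electronic energy between the minima at the two ends of the path at ωB97M-V/def2-TZVP//B3LYP-D3(BJ)/def2-SVP in the gas phase that comes to 47.1 kcal/mol. The climb itself comes out as a 91.0 kcal/mol barrier in electronic energy above the minimum at the reactant end of the path at ωB97M-V/def2-TZVP//B3LYP-D3(BJ)/def2-SVP in the gas phase. The blind forecast of 48.0 kcal/mol for the barrier in electronic energy above the minimum at the reactant end of the path at ωB97M-V/def2-TZVP//B3LYP-D3(BJ)/def2-SVP in the gas phase was 43.0 kcal/mol too low.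

Next comes the geometry, one bond at a time. For the forming bond, the path ends with N2-N7 at 1.40 Å at the product end of the path, and the optimised transition state has N2-N7 at 1.76 Å at the transition state. The forecast of 1.85 Å for N2-N7 was 0.09 Å too long, which counts as a hit. Along the breaking bond, the path opens with N2-C6 at 1.37 Å at the reactant end of the path and then shows N2-C6 at 1.54 Å at the transition state. The forecast of 1.97 Å for N2-C6 was 0.43 Å too long.

Now to the electrons: the bond orders are of Wiberg's kind, in the IAO basis and the charges are IAO charges, at B3LYP-D3(BJ)/def2-SVP. The optimised structure shows an N2-N7 bond order of 0.68 at the transition state and an N2-C6 bond order of 0.82. The other three bonds on the list show a C6-C9 bond order of 1.37, a C6-N3 bond order of 1.64 and a C9-N7 bond order of 1.12.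

Look at the atoms as well, each beside its own starting value. N2 carries -0.32 e on N2 at the reactant end of the path and then -0.12 e on N2 at the transition state. N7 carries -0.29 e on N7 at the reactant end of the path and then -0.15 e on N7 at the transition state. C6 carries 0.24 e on C6 at the reactant end of the path and then 0.18 e on C6 at the transition state.

That leaves the look of the transition state. N2-N7 stands at 67% of its change in bond order, and N2-C6 stands at 32% of its change in bond order. The two forming and breaking bonds have made 50% of their change in bond order on average, and the calculation has a synchronicity of 0.64 at the transition state. Over the whole path, the path has a single stage. As for the position of the transition state, the blind forecast that the transition state would be late does not hold: the transition state is central.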